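Let us begin with what the two paths share. Each starts from the same molecule, `C[O:8][CH:9]=[C:1]=[CH:4]N`, a chain of three carbons joined by two cumulated double bonds, with the amino group on C4 and the methoxy group attached to C9 through O8. In both paths C9-O8 breaks. In both, C4-C1 drops to a single bond, and C9-C1 is drawn as a triple bond on the product side.

So where do the paths part? They part at what C4 receives. Here is path 1: `C[O:8][CH:9]=[C:1]=[CH:4]N>>C[O:8][C@@H:4](N)[C:1]#[CH:9]`. Look at O8: it moves across the chain, and C4-O8 forms. The methoxy group stays whole, and you end with `[CH:9]#[C:1][C@H:4](N)[O:8]C`, which has the oxygen and the amino group on the same carbon. The reacting atoms O8, C9, C1 and C4 form a ring of four atoms at the transition state.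

Now path 2: `N[CH:4]=[C:1]=[CH:9][O:8][CH3:7]>>[O:8]=[CH2:7].N[CH2:4][C:1]#[CH:9]`. This time C4 takes H7 from the methyl carbon C7. C4-H7 forms, C7-H7 breaks, and C7-O8 rises to a double bond. The molecule comes apart into `C=O` and `C#CCN`, and the reacting atoms form a ring of six atoms at the transition state. Count the bonds as drawn: path 1 has one forming and one breaking, path 2 has one forming and two breaking.

That leaves three questions open. How far have these bonds come at each transition state? How high is each barrier? And in what do the two transition states differ?

Take the transition states. For the numbers that come now, by bond order is meant the Wiberg bond order in the IAO basis, by charge the IAO charge, at B3LYP-D3(BJ)/def2-SVP. Where on each path does the saddle point lie? In the calculation, the transition state is central in both paths. Go to the ring of four atoms, and you find that on average the two forming and breaking bonds stand at 59% of their change in bond order at the transition state of path 1. How evenly do the two bonds move? The optimised structure has a synchronicity of 0.88 at the transition state of path 1. Put the same questions to the ring of six atoms: on average the three forming and breaking bonds stand at 57% of their change in bond order at the transition state of path 2. That structure comes with a synchronicity of 0.93 at the transition state of path 2.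

What does it take to reach these two saddle points? Now the energies: energies are given in electronic energy at ωB97M-V/def2-TZVP//B3LYP-D3(BJ)/def2-SVP in the gas phase, unless something else is named, and a barrier is counted from the minimum at the reactant end of the path. Setting the two barriers side by side, the calculation finds that from path 1 to path 2 the barrier in electronic energy above the minimum at the reactant end of the path at ωB97M-V/def2-TZVP//B3LYP-D3(BJ)/def2-SVP in the gas phase goes down by 6.2 kcal/mol, from 64.7 kcal/mol to 58.5 kcal/mol. And the verdict on the two? Of these two routes out of the one molecule, path 2 is favoured over path 1, of the paths computed.

What differs at the two saddle points? Look at the atoms that both rings contain. O8 carries -0.47 e on O8 at the transition state of path 1, and beside it stands -0.40 e on O8 at the transition state of path 2. C4, the atom with a new bond in each path, carries 0.18 e on C4 at the transition state of path 1, set against -0.03 e on C4 at the transition state of path 2. At C9 you read -0.03 e on C9 at the transition state of path 1, and then -0.08 e on C9 at the transition state of path 2.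

And the ends of the paths? The reaction energy in electronic energy between the minima at the two ends of the path at ωB97M-V/def2-TZVP//B3LYP-D3(BJ)/def2-SVP in the gas phase on path 2, 17.5 kcal/mol, is higher than that on path 1, 5.5 kcal/mol.

One more look at the two saddle points, this time with the method that produced the geometries, and you can judge the two pairs of numbers for yourself. For the migration of O8, the calculation has a barrier of 66.4 kcal/mol in electronic energy above the minimum at the reactant end of the path at B3LYP-D3(BJ)/def2-SVP in the gas phase on path 1. For the transfer of H7, you have a barrier of 56.0 kcal/mol in electronic energy above the minimum at the reactant end of the path at B3LYP-D3(BJ)/def2-SVP in the gas phase on path 2.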